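What sits on the reacting atoms of `C1[CH2:7][CH:4]1[CH2:1][OH:8]>>C1[CH2:7][CH2:1][CH:4]1[OH:8]`? C1 is a methylene carbon bearing the hydroxyl oxygen O8, and its other neighbour is C4, the one methine carbon of a cyclopropane ring.

The bonds that change in this step: a carbon-carbon bond forms, a carbon-oxygen bond forms, a carbon-carbon bond breaks and a carbon-oxygen bond breaks; the members of its class, steps that start from one molecule, drawn from two public data sets and recomputed here, share this pattern.

Of a structure only the changing bonds, and which of them have an atom in common, decide on membership; 10 non-hydrogen atoms is the largest member's size.

Which molecule enters? The reactant is cyclopropylmethanol: a three-membered carbon ring of C4, C7 and one further methylene carbon, with a hydroxymethyl side chain on C4. C7 is a ring methylene next to C4 and carries two hydrogens, C4 carries one hydrogen, C1 carries two, and O8 carries one. The molecule is neutral, and the step starts from it alone.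

Which bonds change, and between which atoms? In the ring, C4-C7 breaks and C1-C7 forms. In the side chain, O8-C1 breaks and O8-C4 forms.

What is new in the product? The product is cyclobutanol, `[OH:8][CH:4]1C[CH2:7][CH2:1]1`, an isomer of the reactant with four carbons and one oxygen. A four-membered carbon ring is new, in which C1 has C7 and C4 as ring neighbours and bears two hydrogens, and C4 bears the hydroxyl group and one hydrogen.

One level throughout, B3LYP-D3(BJ)/def2-SVP, gas phase, geometries and harmonic frequencies included; in this class one molecule passes through the saddle point; each barrier is taken from the minimum at the reactant end of the path.

A barrier with zero-point energy is the electronic barrier plus the change in the energy that vibrations retain at absolute zero.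

This step's barrier: 93.5 kcal/mol in electronic energy, 89.5 kcal/mol with zero-point energy; the correction is -4.0 kcal/mol.

Counted over 92 of the class's steps, the correction has a median of -4.3 kcal/mol; the middle four fifths reach from -5.2 kcal/mol to -3.1 kcal/mol; the step told here lies inside that range.

Taking 4.3 kcal/mol off the electronic barrier of each of these steps gave the one with zero-point energy to within 1.2 kcal/mol in at least four cases in five: the margin to keep.

On this step the rule predicts 89.2 kcal/mol, the calculation finds 89.5 kcal/mol, 0.3 kcal/mol away, inside the margin.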